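`C[c:1]1[n:2][n:6][n:5](-c2ccc(-c3cccc(F)c3)cc2)[n:9]1`

The bonds to be made and broken, C1-N2 and N5-N6 among them, can be read off the atom labels of `C[c:1]1[n:2][n:6][n:5](-c2ccc(-c3cccc(F)c3)cc2)[n:9]1>>C[C:1]#[N+:9][N-:5]c1ccc(-c2cccc(F)c2)cc1.[N:2]#[N:6]`. As drawn, from left to right, this step is a loss of dinitrogen from a 2,5-disubstituted tetrazole to a nitrile imine.

The starting material is a five-membered ring of one carbon and four nitrogens, running C1, N2, N6, N5, N9 and back to C1. C1 is the one ring carbon, and it carries a methyl group. N5 carries the aryl group, a benzene ring joined through one of its carbons to N5; at the para position of that ring sits a second benzene ring, and this outer ring has a fluorine meta to the link between the two rings. N2, N6 and N9 carry no substituent.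

Two bonds break: C1-N2 and N5-N6. Those two cuts take the N2-N6 pair out of the ring, and it leaves as a free molecule of dinitrogen, `[N:2]#[N:6]`, with N2 and N6 joined by a triple bond. No pair of atoms that starts unbonded ends up bonded. What remains is an open chain, `C[C:1]#[N+:9][N-:5]c1ccc(-c2cccc(F)c2)cc1`: C1 keeps its methyl group and now has a triple bond to N9, which bears a formal plus charge; N5 keeps the aryl group, stays attached to N9 and bears a formal minus charge. The methyl group, the two benzene rings and the fluorine take no part in the bond changes as drawn.

Counted from the reactant at its lowest located minimum: electronic energies, gas phase, geometries from B3LYP-D3(BJ)/def2-SVP throughout. The barrier of this step: 38.7 kcal/mol at B3LYP-D3(BJ)/def2-SVP; 46.5 kcal/mol at ωB97M-V/def2-TZVP; the move, +7.8 kcal/mol. Among the 125 steps of its class computed alike the median move is +7.9 kcal/mol; between +6.8 kcal/mol and +9.0 kcal/mol lie eight of ten: this step lies inside that span. The barrier at B3LYP-D3(BJ)/def2-SVP with the class's median added came within 1.1 kcal/mol of the barrier at ωB97M-V/def2-TZVP in eight of ten or more of these steps: allow for as much on a next step of the class. Held against this step: the sum, 46.6 kcal/mol, lies 0.1 kcal/mol from the barrier at ωB97M-V/def2-TZVP, 46.5 kcal/mol: inside the allowance.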